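Bonds to make, read straight off `Fc1c(F)c(F)c([C:3]([CH:9]=[C:7]=[O:6])=[O:5])c(F)c1F.C[CH:4]=[O:1]>>C[C@@H:4]1[O:5][C:3](c2c(F)c(F)c(F)c(F)c2F)=[CH:9][C:7](=[O:6])[O:1]1`: O5-C4 and C7-O1; the remaining changes are changes of bond order. The step drawn here, read from left to right, is a [4+2] cycloaddition of an alpha-oxoketene with a carbonyl compound to a 1,3-dioxin-4-one.

Take the two molecules in turn. The oxoketene is a chain of reacting atoms, O5, C3, C9 and C7, with O6 at its end. O5 is the ketone oxygen, double-bonded to C3. C3 also carries C9 and a pentafluorophenyl ring: six ring carbons, five of them bearing fluorine, the sixth bonded to C3. C9 bears one hydrogen and is double-bonded to C7. C7 is the central ketene carbon, with two neighbours only, C9 and O6. The other molecule is acetaldehyde: C4 bears a methyl group and a hydrogen and is double-bonded to O1.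

Now the changes, atom by atom. O5-C4 forms, joining the ketone oxygen to the aldehyde carbon. C7-O1 forms, joining the ketene carbon to the aldehyde oxygen. C3-C9 rises to a double bond. O5-C3 drops to a single bond, C9-C7 drops to a single bond, and C4-O1 drops to a single bond. O6 is drawn double-bonded to C7 on both sides of the arrow.

What is new in the product is a six-membered ring with two oxygens in it, O1 and O5, both on C4. C4 now bears those two oxygens, the methyl group and the hydrogen, and it is drawn as a stereocentre of one configuration. C7 now bears O1, which makes it the carbonyl carbon of a cyclic ester.

Electronic energies in the gas phase, barriers from the complex of the two partners; both levels on geometries from B3LYP-D3(BJ)/def2-SVP. The two molecules first bind to a complex that lies 4.3 kcal/mol below them at B3LYP/def2-SVP; from the separated molecules the saddle point stands at 1.3 kcal/mol: the barriers here count from the complex, where the climb starts. The depth of the complex is no sharp number here: in a double-zeta basis close partners borrow each other's basis functions, and that lowers both the complex and the transition state by a few kcal/mol against the separated molecules. This step's barrier reads 5.6 kcal/mol at B3LYP/def2-SVP and 5.4 kcal/mol at B3LYP-D3(BJ)/def2-SVP, a move by -0.2 kcal/mol. That move has a median of -0.7 kcal/mol in its class (248 steps computed alike) and runs from -1.7 kcal/mol to +1.4 kcal/mol in eight of ten: this step lies inside that span. The barrier at B3LYP/def2-SVP with the class's median added came within 2.1 kcal/mol of the barrier at B3LYP-D3(BJ)/def2-SVP in eight of ten or more of these steps: allow for as much on a next step of the class. This step's own sum, 4.9 kcal/mol, misses its barrier at B3LYP-D3(BJ)/def2-SVP by 0.5 kcal/mol: within the allowance; with nothing added the two barriers lie 0.2 kcal/mol apart; this step is itself among the 248 steps counted.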